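How high is the barrier for this ring to lose its nitrogen, and where do I start counting?

Let us begin with the drawing, before any energy. Here is the step as drawn: `CN(C)C(=O)[C:6]1=[C:8](Cl)[CH2:5][N:2]=[N:3][CH2:1]1>>CN(C)C(=O)[C:6]([C:8](Cl)=[CH2:5])=[CH2:1].[N:2]#[N:3]`. The ring of `CN(C)C(=O)[C:6]1=[C:8](Cl)[CH2:5][N:2]=[N:3][CH2:1]1` has six atoms. The dimethylamide group stands on C6 and the chlorine on C8, and these two carbons carry the ring's carbon-carbon double bond. Next to them lie the methylene carbons: C1 is bonded to C6, and C5 is bonded to C8. Each methylene carbon holds one atom of the nitrogen-nitrogen double bond, N3 on C1 and N2 on C5.

Comparing the two sides tells you what must change. C5-N2 and C1-N3 break. C5-C8 and C6-C1 rise to double bonds, C8-C6 drops to a single bond, and N3-N2 rises to a triple bond. The two nitrogens leave as a molecule of their own.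

The step drawn here, read from left to right, is a retro-Diels-Alder loss of dinitrogen from a 3,6-dihydropyridazine to a diene.

What should this step cost, and what should it release? The forecaster reasoned that the stable dinitrogen molecule and the conjugated pi bonds of the diene would make the reaction strongly downhill. It expected the amide and the chlorine to add slight conjugation on the product side. For the barrier, the forecaster expected help from the developing triple bond. It reasoned that the breaking bonds would be polar and relatively weak. The two substituents were thought to do little to the barrier.

Turning to energies, the level is ωB97M-V/def2-TZVP//B3LYP-D3(BJ)/def2-SVP in the gas phase and the energies are given in electronic energy, unless something else is named; a barrier is counted from the reactant at its lowest located minimum. This step has a 14.0 kcal/mol barrier in electronic energy above the reactant at its lowest located minimum at ωB97M-V/def2-TZVP//B3LYP-D3(BJ)/def2-SVP in the gas phase. The blind forecast of 34.0 kcal/mol for the barrier in electronic energy above the reactant at its lowest located minimum at ωB97M-V/def2-TZVP//B3LYP-D3(BJ)/def2-SVP in the gas phase lies 20.0 kcal/mol over the calculated value.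

Your second question is the starting point. The reactant is one molecule, and the path through the saddle point begins at a minimum of its own. From that minimum the calculation shows a 14.0 kcal/mol barrier in electronic energy above the minimum at the reactant end of the path at ωB97M-V/def2-TZVP//B3LYP-D3(BJ)/def2-SVP in the gas phase.

Next, hold the structures still and vary the method. Keeping the structures of the saddle point and of the minima on both sides as B3LYP-D3(BJ)/def2-SVP gave them, the barrier in electronic energy above the reactant at its lowest located minimum in the gas phase is 11.3 kcal/mol at B3LYP-D3(BJ)/def2-SVP, 11.2 kcal/mol at B3LYP/6-31G(d), 13.7 kcal/mol at M06-2X/6-31G(d), 13.2 kcal/mol at M06-2X/def2-TZVP and 14.0 kcal/mol at ωB97M-V/def2-TZVP. The method that produced those structures makes a natural reference for each of the others. Against it, in electronic energy in the gas phase, the change from B3LYP-D3(BJ)/def2-SVP to B3LYP/6-31G(d)//B3LYP-D3(BJ)/def2-SVP moves the barrier, counted from the reactant at its lowest located minimum, by 0.2 kcal/mol, which counts as about the same. For the next method, in electronic energy in the gas phase, the change from B3LYP-D3(BJ)/def2-SVP to M06-2X/6-31G(d)//B3LYP-D3(BJ)/def2-SVP raises the barrier, counted from the reactant at its lowest located minimum, by 2.4 kcal/mol. And on the third comparison, in electronic energy in the gas phase, the change from B3LYP-D3(BJ)/def2-SVP to M06-2X/def2-TZVP//B3LYP-D3(BJ)/def2-SVP raises the barrier, counted from the reactant at its lowest located minimum, by 1.9 kcal/mol.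

Last, where does the step lead? The path gives a reaction energy of -35.1 kcal/mol in electronic energy between the minima at the two ends of the path at ωB97M-V/def2-TZVP//B3LYP-D3(BJ)/def2-SVP in the gas phase. The calculation also reports a reaction energy of -30.1 kcal/mol in electronic energy between the minima at the two ends of the path at B3LYP-D3(BJ)/def2-SVP in the gas phase. Another count gives a reaction energy of -35.2 kcal/mol in electronic energy between the separate, relaxed molecules of the two sides at ωB97M-V/def2-TZVP//B3LYP-D3(BJ)/def2-SVP in the gas phase. The blind forecast of -40.0 kcal/mol for the reaction energy in electronic energy between the separate, relaxed molecules of the two sides at ωB97M-V/def2-TZVP//B3LYP-D3(BJ)/def2-SVP in the gas phase lies 4.8 kcal/mol under the calculated value.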